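`COC(=O)[N-:5]/[N+:4](C)=[N:2]/C.COC(=O)[CH:3]=[CH2:8]`

What does exchanging the methoxycarbonyl group on C3 for a cyanomethyl group do to the barrier and the transition state of the addition of `C/[N:2]=[N+:4](\C)[N-:5]C(=O)OC` to a terminal alkene?

In `C/[N:2]=[N+:4](\C)[N-:5]C(=O)OC` three nitrogens stand in a chain: N5 carries the formal negative charge and a methoxycarbonyl group, N4 carries the formal positive charge and a methyl group, and N2 carries a methyl group. The alkene has a bare methylene end, C8, and a substituted end, C3. In `[CH2:8]=[CH:3]C(=O)OC` the ester group stands directly on C3, while in `[CH2:8]=[CH:3]CC#N` a methylene carbon stands between C3 and the cyano group. N2-C8 and N5-C3 form in both members, so the group that varies sits on an atom that gains a bond. Meanwhile N2-N4 and C8-C3 each drop to a single bond. The product `COC(=O)[C@H]1CN(C)N(C)N1C(=O)OC` has a five-membered ring of three nitrogens and two carbons.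

From these structures the forecaster reasoned that N5 would pass electron density to the alkene at C3. It reasoned that the conjugated ester would lower the empty orbital of the alkene and would stabilize negative character developing at C3. The forecaster thought that the cyanomethyl group would exert only a weak inductive pull through its saturated carbon and would offer no conjugation. The forecaster expected the methoxycarbonyl member to have the lower barrier and guessed a definite size for the gap.

For the energies, unless something else is named, an energy here is an electronic energy at ωB97M-V/def2-TZVP on geometries from B3LYP-D3(BJ)/def2-SVP in the gas phase, and a barrier is counted from the separated molecules. The blind forecast that the methoxycarbonyl member would have the lower barrier holds: the barrier in electronic energy above the separated molecules at ωB97M-V/def2-TZVP//B3LYP-D3(BJ)/def2-SVP in the gas phase for the methoxycarbonyl member, 6.7 kcal/mol, is lower than that for the cyanomethyl member, 10.0 kcal/mol. On the size of the gap, the blind forecast of 5.0 kcal/mol for the gap by which the methoxycarbonyl member would lie below the other, both barriers taken in electronic energy above the separated molecules at ωB97M-V/def2-TZVP//B3LYP-D3(BJ)/def2-SVP in the gas phase, came out 1.7 kcal/mol too large, which counts as a hit. Taken from one member to the other, the barrier in electronic energy above the separated molecules at ωB97M-V/def2-TZVP//B3LYP-D3(BJ)/def2-SVP in the gas phase of the cyanomethyl member lies 3.3 kcal/mol above that of the methoxycarbonyl member.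

The transition states come next, one bond at a time. The varied group stands on C3, and the new bond at that carbon is N5-C3. N5-C3 at the transition state of the cyanomethyl member, 2.10 Å, is shorter than that bond at the transition state of the methoxycarbonyl member, 2.24 Å. The other new bond joins the methylene end C8 to N2. N2-C8 at the transition state of the methoxycarbonyl member, 1.92 Å, is shorter than that bond at the transition state of the cyanomethyl member, 2.04 Å. Inside each member the two distances can be set against each other as well. N5-C3 at the transition state of the methoxycarbonyl member, 2.24 Å, is longer than N2-C8, 1.92 Å, and N2-C8 at the transition state of the cyanomethyl member, 2.04 Å, is shorter than N5-C3, 2.10 Å.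

By bond order is meant the Wiberg bond order in the IAO basis, at B3LYP-D3(BJ)/def2-SVP. At the transition state of the methoxycarbonyl member, N5-C3 is less advanced than N2-C8. Over both new bonds, the mean share of their change in bond order that the two forming bonds have made at the transition state of the methoxycarbonyl member, 39%, and that at the transition state of the cyanomethyl member, 42%, are about the same. For the evenness of the two bonds, the synchronicity at the transition state of the cyanomethyl member, 0.93, is larger than that at the transition state of the methoxycarbonyl member, 0.73. On the position along the path, the transition state of the methoxycarbonyl member is early, and the transition state of the cyanomethyl member is central.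

The step ends at the ring of the product, and the reaction energy in electronic energy between the separate, relaxed molecules of the two sides at ωB97M-V/def2-TZVP//B3LYP-D3(BJ)/def2-SVP in the gas phase for the methoxycarbonyl member, -48.6 kcal/mol, and that for the cyanomethyl member, -48.4 kcal/mol, are about the same. Back at the barriers, the barrier in electronic energy above the separated molecules at B3LYP-D3(BJ)/def2-SVP in the gas phase for the methoxycarbonyl member, -1.7 kcal/mol, is lower than that for the cyanomethyl member, 1.7 kcal/mol.

Does the N2-C8 distance at the transition state go along with the barrier here?

In this pair the lower barrier in electronic energy above the separated molecules at ωB97M-V/def2-TZVP//B3LYP-D3(BJ)/def2-SVP in the gas phase goes with the shorter N2-C8 distance at the transition state.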